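`C[C:4]#[N+:9][CH2-:8].C[C:5](C(F)(F)F)=[CH2:2]`

What happens to the barrier of this ring closure when I change one group on C5?

I start from the drawing: `C[C:4]#[N+:9][CH2-:8].C[C:5](C(F)(F)F)=[CH2:2]>>C[C:4]1=[N:9][CH2:8][C@@:5](C)(C(F)(F)F)[CH2:2]1`. Two molecules go in, `[CH2-:8][N+:9]#[C:4]C` and `[CH2:2]=[C:5](C)C(F)(F)F`. One molecule comes out. It holds a five-membered ring. Two bonds form: C4-C2 and C8-C5. That is the trifluoromethyl member. I set the cyclopropyl member beside it: `C[C:4]#[N+:9][CH2-:8].C[C:5](C1CC1)=[CH2:2]>>C[C:4]1=[N:9][CH2:8][C@@:5](C)(C2CC2)[CH2:2]1`. The first partner is the same. The methyl group on C5 is the same. The one difference is the second group on C5. That carbon gains a bond, C8-C5. The change sits directly on a reacting atom, and not on a neighbour of one.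

I write down what is open. Does the barrier move, and how far? Does C8-C5, the bond at the changed carbon, run ahead of C4-C2 in either member? Does the charge on the old double bond shift? Where does each step end?

The barrier comes now. What follows is electronic energy at ωB97M-V/def2-TZVP on geometries from B3LYP-D3(BJ)/def2-SVP in the gas phase wherever nothing else is named, with each barrier counted from the separated molecules. From the cyclopropyl member to the trifluoromethyl member the barrier in electronic energy above the separated molecules at ωB97M-V/def2-TZVP//B3LYP-D3(BJ)/def2-SVP in the gas phase goes down by 5.8 kcal/mol, from 9.2 kcal/mol to 3.4 kcal/mol. I commit to that and turn to the transition states.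

By bond order is meant the Wiberg bond order in the IAO basis, by charge the IAO charge, at B3LYP-D3(BJ)/def2-SVP. The transition state is early in both members. I take C8-C5 now, at the carbon that carries the group, and weigh it against C4-C2 within each member. I check the trifluoromethyl member, then the cyclopropyl member. C4-C2 and C8-C5 are about equally far along at the transition state of the trifluoromethyl member. C4-C2 and C8-C5 are about equally far along at the transition state of the cyclopropyl member. Next I lay the two members side by side. The two members are about the same in the share of its change in bond order that C4-C2 has made, the share of its change in bond order that C8-C5 has made, the charge on C4 and the charge on C8, all at the transition state.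

That leaves the carbons of the old double bond. C2-C5 drops to a single bond on the way to the product, while C4-N9 drops from a triple to a double bond. I look at C5, the carbon with the group. The charge on C5 at the transition state of the trifluoromethyl member, -0.09 e, is more negative than that at the transition state of the cyclopropyl member, -0.01 e. Then I look at its neighbour. The charge on C2 at the transition state of the trifluoromethyl member, -0.28 e, is more positive than that at the transition state of the cyclopropyl member, -0.32 e.

Now the end of the path. Both products carry the same ring. The reaction energy in electronic energy between the separate, relaxed molecules of the two sides at ωB97M-V/def2-TZVP//B3LYP-D3(BJ)/def2-SVP in the gas phase for the cyclopropyl member, -76.7 kcal/mol, is higher than that for the trifluoromethyl member, -80.8 kcal/mol.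

A second reading of the barrier closes my list. The barrier in electronic energy above the separated molecules at B3LYP-D3(BJ)/def2-SVP in the gas phase for the trifluoromethyl member, 0.2 kcal/mol, is lower than that for the cyclopropyl member, 6.1 kcal/mol.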